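`Cl[C:8]([CH:5]=[CH2:4])=[CH2:1].C=CC(=O)[CH:2]=[CH2:6]>>C=CC(=O)[C@H:2]1[CH2:1][C:8](Cl)=[CH:5][CH2:4][CH2:6]1`

`F[C:8]([CH:5]=[CH2:4])=[CH2:1].C=CC(=O)[CH:2]=[CH2:6]>>C=CC(=O)[C@H:2]1[CH2:1][C:8](F)=[CH:5][CH2:4][CH2:6]1`

As drawn, from left to right, either reaction is a Diels-Alder reaction.

Both reactions share one partner, divinyl ketone, a carbonyl group flanked by two vinyl groups, and in both this partner reacts through the vinyl group C6-C2 alone; its carbonyl group and its other vinyl group reach the product intact. The second partner is a butadiene whose four-carbon chain runs C1, C8, C5, C4, with double bonds C8-C1 and C4-C5. In each reaction two new carbon-carbon bonds form, C4-C6 and C1-C2, and no atom is lost. C8-C1, C4-C5 and C6-C2 each drop to a single bond, and C5-C8 rises to a double bond. The one group that is changed stands on C8: the chloro member carries a chlorine atom there, the fluoro member a fluorine atom. C8 is an inner carbon of the diene and forms neither new bond itself; it is bonded directly to C1, where C1-C2 forms. Each product is a cyclohexene whose six-membered ring runs C2, C1, C8, C5, C4, C6. The ring double bond joins C5 and C8, so the halogen sits on an alkene carbon, and C2 carries the carbonyl group, which still bears its vinyl group.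

For either member a barrier is the height above the separated molecules; the energies at both levels rest on the geometries optimised at B3LYP-D3(BJ)/def2-SVP; the barriers are given in electronic energy, in the gas phase; which barrier is the lower is said only for gaps over 1.0 kcal/mol.

At M06-2X/def2-TZVP the barrier is 14.2 kcal/mol for the chloro member and 15.3 kcal/mol for the fluoro member: the two lie 1.1 kcal/mol apart, and the chloro member has the lower barrier.

For the chloro member the barrier at ωB97M-V/def2-TZVP is 15.5 kcal/mol, for the fluoro member it is 16.7 kcal/mol: the chloro member has the lower barrier, by 1.2 kcal/mol.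

From M06-2X/def2-TZVP to ωB97M-V/def2-TZVP the chloro member's barrier moves by +1.3 kcal/mol and the fluoro member's by +1.4 kcal/mol; taken as the fluoro member's barrier less the chloro member's, the gap is +1.1 kcal/mol at M06-2X/def2-TZVP and +1.2 kcal/mol at ωB97M-V/def2-TZVP, a move of 0.1 kcal/mol.

Taking the counted pairs of the class together, 3,577 pairs of 3,821 reactions, barriers move by 0.8 kcal/mol in the median, gaps by 0.2 kcal/mol, each taken without its sign; in eight of ten pairs the gap moves by 0.3 kcal/mol at most; of the 1,957 pairs whose gap is called at M06-2X/def2-TZVP, the order at ωB97M-V/def2-TZVP is the same in 1,832, the reverse in none and too close to call in 125; this pair is among those counted.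

Turning to a further pair of the class, the gap at ωB97M-V/def2-TZVP is estimated as the gap at M06-2X/def2-TZVP, plus or minus 0.3 kcal/mol in eight cases of ten; against a gap's 0.2 kcal/mol, a barrier's own median move is 0.8 kcal/mol: twice as much or more; these numbers are on the change of level alone, not on how true either level is.

The gap of this pair moves by 0.1 kcal/mol, which lies within the 0.3 kcal/mol that covers eight cases of ten; the chloro member has the lower barrier at M06-2X/def2-TZVP and at ωB97M-V/def2-TZVP alike: the order holds.

How often such an estimate holds was counted on some computed cases of the class; for further cases it may hold less often.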